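`O=[C:2]=[CH:6]Br.O=[C:9]=[CH:7]Br`

Notes to self on the four ketene pairs, starting with what sits on the reacting atoms as drawn. One partner is common to all members: `O=[C:9]=[CH:7]Br`. In it C9 is the central carbon, double-bonded to oxygen and to C7, and C7 carries a bromine and a hydrogen. The other partner has the same skeleton. C2 is its central carbon and C6 its terminal carbon, and C6 carries a hydrogen and the group that varies. In the bromo member that group is a bromine, as in `O=[C:2]=[CH:6]Br`, and the two partners are the same molecule as drawn. The methyl member has `C[CH:6]=[C:2]=O`, the ethyl member has `CC[CH:6]=[C:2]=O`, and the isopropyl member has `CC(C)[CH:6]=[C:2]=O`.

C2, C7 and C9 carry the same atoms in all four members. The variation therefore sits directly on C6, one of the two atoms of the new C6-C9 bond. The atom attached to C6 sorts the set into two groups. Three members put a carbon there, and the bromo member puts a bromine there. Within the carbon group, the methyl group ends at that carbon, the ethyl group carries one carbon on it, and the isopropyl group carries two, so it branches at the atom joined to C6.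

The change itself is the same at the same atoms each time, and the bromo case is written out as `O=[C:2]=[CH:6]Br.O=[C:9]=[CH:7]Br>>O=[C:2]1[C@@H:6](Br)[C:9](=O)[C@@H:7]1Br`. Two bonds form in every member, C6-C9 and C2-C7. C6-C2 and C7-C9 each drop to a single bond. A product such as `C[C@H]1C(=O)[C@H](Br)C1=O` is a four-membered ring with its two carbonyl groups across from each other. Each of the other two ring atoms carries a hydrogen and a group.

What would someone reason from these drawings alone? The forecaster reasoned that the barrier should depend on how well C6 could donate into C9 and on the size of the group on C6. It expected the three alkyl members to lie below the bromo member, since an alkyl group should raise the electron density at C6. Among the alkyl groups the donation was thought to be nearly the same, so size alone should set their order. The forecaster thought that the methyl group would interfere least with the approach of the partner. The ethyl group should add a little to that. The forecaster pictured the isopropyl group pushing against the bromine and the carbonyl oxygen of the partner, and it expected the highest barrier of the three alkyl members there. The bromo member would pair two electron-poor partners. The forecaster judged that C6 carrying bromine would be a weak nucleophile toward C9. With the size of bromine added, its barrier should be the highest of all four.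

Time for energies. Unless something else is named, an energy here is an electronic energy at ωB97M-V/def2-TZVP on geometries from B3LYP-D3(BJ)/def2-SVP in the gas phase, and a barrier is counted from the separated molecules.

Now the four barriers. The blind forecast that the barriers would rise in the order the methyl member, the ethyl member, the isopropyl member and the bromo member does not hold: in rising order of the barrier in electronic energy above the separated molecules at ωB97M-V/def2-TZVP//B3LYP-D3(BJ)/def2-SVP in the gas phase: the isopropyl member, 10.9 kcal/mol; the ethyl member, 12.0 kcal/mol, and the methyl member, 12.6 kcal/mol, about the same; the bromo member, 17.0 kcal/mol.

The spread across the series comes out as a range of 6.1 kcal/mol between the lowest and the highest value of the barrier in electronic energy above the separated molecules at ωB97M-V/def2-TZVP//B3LYP-D3(BJ)/def2-SVP in the gas phase in the series. Beside it stands a range of 4.9 kcal/mol between the lowest and the highest value of the barrier in electronic energy above the separated molecules at B3LYP-D3(BJ)/def2-SVP in the gas phase in the series.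

Which other quantity changes from member to member? Take the energy of the whole reaction. In rising order of the reaction energy in electronic energy between the separate, relaxed molecules of the two sides at ωB97M-V/def2-TZVP//B3LYP-D3(BJ)/def2-SVP in the gas phase: the isopropyl member, -31.5 kcal/mol, and the bromo member, -31.3 kcal/mol, and the ethyl member, -31.1 kcal/mol, and the methyl member, -31.0 kcal/mol, about the same.

Next, the geometry at the transition state, one new bond at a time. C6-C9 joins C9 to the atom that bears the varied group. In rising order of the length of C6-C9 at the transition state: the isopropyl member, 1.69 Å, and the ethyl member, 1.70 Å, and the methyl member, 1.71 Å, about the same; the bromo member, 1.81 Å.

C2-C7 is the other new bond, and its two atoms carry the same groups in all four members. In rising order of the length of C2-C7 at the transition state: the methyl member, 2.66 Å, and the ethyl member, 2.67 Å, and the isopropyl member, 2.67 Å, about the same; the bromo member, 2.77 Å.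

Lengths are one view of these two bonds. The bond orders are of Wiberg's kind, in the IAO basis, at B3LYP-D3(BJ)/def2-SVP.

How far has C6-C9 come at the transition state? In rising order of the share of its change in bond order that C6-C9 has made at the transition state: the bromo member, 59%; the methyl member, 70%, and the ethyl member, 71%, and the isopropyl member, 71%, about the same.

And C2-C7? Take the bromo member on its own. C2-C7 stands at 9% of its change in bond order at the transition state of the bromo member.

The three alkyl members come next: C2-C7 stands at 14% of its change in bond order at the transition state of the methyl member; C2-C7 stands at 14% of its change in bond order at the transition state of the ethyl member; C2-C7 stands at 14% of its change in bond order at the transition state of the isopropyl member.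

Where does each transition state sit along the path? Again the bromo member stands apart in the grouping by the atom on C6. The transition state of the bromo member is early.

For the carbon group, the transition state of the methyl member is central, the transition state of the ethyl member is central, and the transition state of the isopropyl member is central.

Last item for these notes, the two new bonds compared inside each member. C6-C9 is further along than C2-C7 at the transition state of the bromo member.

The methyl member goes on the same page: at the transition state of the methyl member, C2-C7 is less advanced than C6-C9.

Then the two remaining members: at the transition state of the ethyl member, C2-C7 is less advanced than C6-C9, and at the transition state of the isopropyl member, C2-C7 is less advanced than C6-C9.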